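A: Take the drawn structures: `c1c(ccc(-n2nnn(C[CH:3]=[CH2:4])c2=O)c1)Cl.C1CCCC([C:7]#[N+:5][O-:1])C1>>C1CCCCC1[C:7]1[CH2:4][C@H:3](Cn2c(=O)n(nn2)-c2ccc(Cl)cc2)[O:1][N:5]=1`. In kind, the step is a cycloaddition of a nitrile oxide to a terminal alkene.

B: Which atoms matter?

A: In the substrate, C3 and C4 are the double bond of an allyl group, C4 is the terminal carbon, and a methylene group joins C3 to a ring nitrogen. In the cyclohexyl nitrile oxide, C7 bears the cyclohexyl group and is triply bonded to N5, which carries O1. C4-C7 and C3-O1 form, C4-C3 drops to a single bond, and C7-N5 drops to a double bond. The product holds a new five-membered ring.

B: What did the blind forecast work from?

A: The forecaster was shown the structures, the bonds that change, the method and the questions, and no number.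

B: What did it make of the substrate?

A: The forecaster reasoned that the ring would alter the barrier little because a methylene group would separate it from the alkene. The forecaster judged nitrile oxides to be high-energy dipoles. Their additions should be strongly exothermic, so the transition state should be early and its forming bonds should be long.

B: And the two forming bonds, compared?

A: The forecaster expected the carbon-carbon bond to be the shorter one. It reasoned that O1 would stay farther out because a forming carbon-oxygen bond should gain less at this stage.

B: And the energy?

A: The forecaster reasoned that dispersion contact between the substrate and the cyclohexyl group would bring the barrier below that of parent additions.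

B: Now the calculation. What are the energies based on?

A: For the energies, barriers are counted from the separate molecules, as gas-phase electronic energy. OrbMol v2 (a neural network potential) provided both energies and geometries. The potential mimics ωB97M-V/def2-TZVPD. A small network trained on similar steps at the potential's target DFT level corrected geometries and energies alike.

B: What does the whole step come to?

A: The calculation gives an energy of reaction of -52.4 kcal/mol between the separated, relaxed molecules of the two sides.

B: And what is the barrier?

A: The saddle point gives an activation barrier of 7.9 kcal/mol. The blind guess of 11.0 kcal/mol for the barrier came out 3.1 kcal/mol too high. The barrier belongs to one starting conformer.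

B: What do the bonds look like at that saddle point?

A: GFN2-xTB gave charges and Wiberg bond orders. The structure has a C4-C3 bond order of 1.68 at the transition state, beside a C7-N5 bond order of 2.11 and an N5-O1 bond order of 1.36. The two new contacts carry a C4-C7 bond order of 0.28 and a C3-O1 bond order of 0.21.

B: What are the distances in the product?

A: The optimised structure shows C4-C7 of length 1.51 Å at the end of the path and a C3-O1 distance of 1.44 Å at the end of the path.

B: And at the transition state, for the carbon-carbon contact?

A: There the geometry shows C4-C7 of length 2.15 Å in the transition structure. The forecast of 2.21 Å for C4-C7 turned out 0.06 Å too long.

B: And the carbon-oxygen contact?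

A: The same geometry shows a C3-O1 length of 2.24 Å at the saddle point. The guess of 2.40 Å for C3-O1 ended up 0.16 Å too long.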